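Question: for the addition of `C[C:1](C)=[C:8](C)[OH:9]` to `C[CH:5]=[O:6]` giving `CC(=O)C(C)(C)C(C)O`, how high is the barrier, and what does the transition state look like?

The forecaster could see the drawn structures, the list of bonds that change, the level and the medium. It saw no energy, no length and no bond order from the calculation. To fix the names, partner A is `C[C:1](C)=[C:8](C)[OH:9]`, which bears C1, H9, C8 and O9, and partner B is `C[CH:5]=[O:6]`, which bears C5 and O6. The drawing says what has to happen. C1-C5 forms, and H9-O6 forms as well, while O9-H9 breaks. C8-C1 drops to a single bond, C8-O9 rises to a double bond, and C5-O6 drops to a single bond. The reacting atoms form a ring of six atoms at the saddle point. C1 carries two methyl groups and ends as a carbon with four carbon neighbours in the product.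

The forecaster reasoned that the methyl groups should make C1 a good nucleophile. It also thought that building a fully substituted carbon at C1 would hamper the approach to C5 and would push the barrier up. To the forecaster the aldehyde should be only a middling electrophile, and its methyl group was thought to deactivate C5 a little. The forecaster argued that the oxygen O6 would be stabilised by the moving proton alone, since neither a catalyst nor a surrounding medium would help. From this it expected a barrier that would be neither small nor extreme. For the geometry the forecaster pictured a carbon-carbon contact that would be longer than a finished single bond yet already developed. It expected the proton H9 to be pulled away from O9 while it would still stand closer to O9 than to O6. The forecaster concluded that a saddle point of this kind should lie in the middle of the path.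

Now the calculation, geometry first. The optimised saddle point has C1-C5 at 2.11 Å at the transition state, and the same contact ends as C1-C5 at 1.56 Å at the product end of the path. For this carbon-carbon distance, the blind forecast of 2.10 Å for C1-C5 at the transition state is 0.01 Å shorter than the calculated value and counts as a hit. The proton starts with O9-H9 at 0.98 Å at the reactant end of the path and reaches O9-H9 at 1.14 Å at the transition state. The forecast of 1.15 Å for O9-H9 is 0.01 Å longer than the calculated value and counts as a hit. On the two sides of the proton, H9-O6 at the transition state, 1.29 Å, is longer than O9-H9, 1.14 Å. The saddle point carries a single imaginary frequency of 890i cm-1; in that motion H9-O6 makes up 55% of the stretching of the three forming and breaking bonds in the imaginary mode and O9-H9 makes up 41% of the stretching of the three forming and breaking bonds in the imaginary mode.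

The next question is how far the bonds have come. A word on terms: by bond order is meant the Wiberg bond order in the IAO basis, by charge the IAO charge, at B3LYP-D3(BJ)/def2-SVP. Counted in this way, C1-C5 has made 44% of its change in bond order at the transition state, and O9-H9 has made 39% of its change in bond order. Over the set, the three forming and breaking bonds have made 41% of their change in bond order on average, and the structure shows a synchronicity of 0.96 at the transition state. Concerning the place of the saddle point on the path, the blind forecast that the transition state would be central holds: the saddle point is central. Between the molecules, partner A has given up 0.19 e of charge at the transition state.

What remains is the height of the climb. The convention comes before the numbers: barriers are counted from the complex of the two partners; unless something else is named they are given in electronic energy, in the gas phase, at ωB97M-V/def2-TZVP//B3LYP-D3(BJ)/def2-SVP. The path ends with a reaction energy in electronic energy between the minima at the two ends of the path at ωB97M-V/def2-TZVP//B3LYP-D3(BJ)/def2-SVP in the gas phase that comes to -20.6 kcal/mol. With the density functional of the geometry itself one obtains a 13.2 kcal/mol barrier in electronic energy above the complex of the two partners at B3LYP-D3(BJ)/def2-SVP in the gas phase. A second functional yields a 14.4 kcal/mol barrier in electronic energy above the complex of the two partners at M06-2X/def2-TZVP//B3LYP-D3(BJ)/def2-SVP in the gas phase. The reference treatment gives a 16.0 kcal/mol barrier in electronic energy above the complex of the two partners at ωB97M-V/def2-TZVP//B3LYP-D3(BJ)/def2-SVP in the gas phase. Against that value, the blind forecast of 24.0 kcal/mol for the barrier in electronic energy above the complex of the two partners at ωB97M-V/def2-TZVP//B3LYP-D3(BJ)/def2-SVP in the gas phase lies 8.0 kcal/mol over the calculated value.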